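`O=c1o[c:2](C(F)(F)F)[cH:5][cH:6][cH:8]1.CO[C:7]#[CH:9]>>CO[C:7]1=[CH:9][C@@H:8]2C(=O)O[C@@:2]1(C(F)(F)F)[CH:5]=[CH:6]2`

`CO[c:2]1[cH:5][cH:6][cH:8]c(=O)[o:1]1.CO[C:7]#[CH:9]>>CO[C@@:2]12[CH:5]=[CH:6][C@@H:8](C(=O)[O:1]1)[CH:9]=[C:7]2OC`

Taken from left to right as drawn, the one reaction is a Diels-Alder reaction of a 2-pyrone with an alkyne and so is the other.

The trifluoromethyl member and the methoxy member use the same alkyne, `[CH:9]#[C:7]OC`, with a methoxy group on C7 and a hydrogen on C9. On the left-hand side, that alkyne meets `O=c1[cH:8][cH:6][cH:5][c:2](C(F)(F)F)o1` in the trifluoromethyl member and `CO[c:2]1[cH:5][cH:6][cH:8]c(=O)[o:1]1` in the methoxy member. Each of these two is a six-membered ring holding a ring oxygen and a carbonyl group, with the carbons C2, C5, C6 and C8 in a row: C2 is attached to the ring oxygen and C8 to the carbonyl carbon. The right-hand side is a single molecule, `COC1=C[C@H]2C=C[C@]1(C(F)(F)F)OC2=O` in the trifluoromethyl member and `COC1=C[C@H]2C=C[C@]1(OC)OC2=O` in the methoxy member.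

In each reaction, two bonds form, C8-C9 and C2-C7, and they close a new six-membered carbon ring through C2, C5, C6, C8, C9 and C7. No link between two atoms is gone. C9-C7 is a triple bond on the left and drops to a double bond. C5-C2 and C8-C6 drop to single bonds, and C6-C5 rises to a double bond. The ring oxygen and the carbonyl group now form a bridge between C2 and C8.

The one group changed is the one on C2: a trifluoromethyl group in the trifluoromethyl member, a methoxy group in the methoxy member. On both sides it stands directly on C2, an atom whose bonds change. On the right-hand side it is next to C7 and C5. C8, the ring end of the other new bond, is further off.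

The four reaction energies are electronic energies, computed for the gas phase; a reaction energy is, for both members, the difference between the separate, relaxed molecules of the two sides, left-hand side subtracted from right-hand side; structures are not part of the comparison: reactants and products are those optimised at B3LYP-D3(BJ)/def2-SVP for both levels; two reaction energies within 1.0 kcal/mol of each other are too close to call; otherwise the more negative one is named as the lower.

The reaction energies at B3LYP-D3(BJ)/def2-SVP are -46.9 kcal/mol (the trifluoromethyl member) and -39.9 kcal/mol (the methoxy member); the trifluoromethyl member's reaction energy is the lower of the two, by 7.0 kcal/mol.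

At ωB97M-V/def2-TZVP the reaction energy of the trifluoromethyl member is -49.8 kcal/mol and that of the methoxy member -43.9 kcal/mol; the trifluoromethyl member's reaction energy is the lower of the two, by 5.9 kcal/mol.

Run the methoxy member's reaction forwards and the trifluoromethyl member's backwards, on paper: the energy of that exchange is the methoxy member's reaction energy less the trifluoromethyl member's.

From B3LYP-D3(BJ)/def2-SVP to ωB97M-V/def2-TZVP, -2.9 kcal/mol is the shift of the trifluoromethyl member's reaction energy and -4.0 kcal/mol that of the methoxy member's; the difference between the two changes by 1.1 kcal/mol, from +7.0 kcal/mol to +5.9 kcal/mol.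

In this class, where 533 pairs of 315 reactions are counted, a reaction energy shifts by 1.9 kcal/mol in the median, a difference by 0.4 kcal/mol (sizes only); eight in ten differences change by 0.9 kcal/mol at most; 414 pairs can be ranked at B3LYP-D3(BJ)/def2-SVP, and at ωB97M-V/def2-TZVP the ranking is unchanged in 391, reversed in none and lost, as too close, in 23; that count includes this pair.

For a pair of the class that was not counted, estimate the difference at ωB97M-V/def2-TZVP by the one at B3LYP-D3(BJ)/def2-SVP; eight times out of ten the two lie within 0.9 kcal/mol; the ranking is kept in 391 of 414 ranked pairs; single reaction energies are shifted at least twice as much, 1.9 kcal/mol against 0.4 kcal/mol in the median; the accuracy of either level is not what these counts test.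

The rule, applied to this pair, misses by 1.1 kcal/mol, outside the 0.9 kcal/mol allowed; at B3LYP-D3(BJ)/def2-SVP as at ωB97M-V/def2-TZVP, the lower reaction energy belongs to the trifluoromethyl member.

How often such an estimate holds was counted on some computed cases of the class; for further cases it may hold less often.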